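The forecaster could see two drawn structures, the list of bonds that change, and the name of the method. It could see no energy, no distance and no optimised geometry. The reactant is `[H]/N=C\[CH:5]([NH2:3])C/[C:8](C)=[N:4]/[H]` and the product is `[H]/N=C\C(CC(C)N)=N/[H]`.

What do the drawings alone say? C5 carries H5 and the amino nitrogen N3, and N3 carries H3. One methylene group away stands C8, which bears a methyl group and is doubly bonded to N4. In the product the former H5 sits on C8 and the former H3 sits on N4. Two bonds break, C5-H5 and N3-H3. Two bonds form, C8-H5 and N4-H3. The drawn double bond moves as well: C5-N3 rises to a double bond, and C8-N4 drops to a single bond. The reacting atoms C5, H5, C8, N4, H3 and N3 close a ring of six atoms at the transition state.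

How high should the climb be? The forecaster reasoned that the passage of H5 from carbon to carbon would be the demanding part. It thought that two carbons separated by a single methylene group would force a tight bridging arrangement. It also argued that the breaking of a carbon-hydrogen bond would be intrinsically costly, in the mistaken belief that no heteroatom would stabilise the developing charge; in fact C5 bears the amino nitrogen N3, whose lone pair can stabilise a positive charge there. The barrier was therefore expected to lie above those of ordinary proton shifts.

Where should H3 stand at the top? The forecaster judged that the passage from nitrogen to nitrogen would be the easier of the two. It expected H3 to be roughly midway at the saddle point, with equal distances to N3 and N4.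

What look should the transition state have? The forecaster pictured a product with two adjacent imine groups, which it expected to be somewhat more stable than the reactant. A small energy difference of this kind should, it reasoned, pull the saddle point toward neither end, so it guessed a central one.

Now the optimised structures, beginning with the nitrogen that gives up H3. The amino group starts with N3-H3 at 1.02 Å at the reactant end of the path, and the saddle point has N3-H3 at 1.08 Å at the transition state. The forecast of 1.30 Å for N3-H3 was 0.22 Å too long.

The receiving nitrogen comes next. The calculation finds N4-H3 at 1.69 Å, against N4-H3 at 1.02 Å at the product end of the path. On this distance, the blind forecast of 1.30 Å for N4-H3 at the transition state was 0.39 Å too short.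

And H5 between the two carbons? The same geometry has C5-H5 at 1.66 Å and C8-H5 at 1.38 Å. The saddle point carries a single imaginary frequency of 1211i cm-1. In that mode, of the stretching of the four forming and breaking bonds in the imaginary mode, C8-H5 makes up 62%, and of the stretching of the four forming and breaking bonds in the imaginary mode, N3-H3 makes up 1%.

How far has each bond come? A convention is needed here: by bond order is meant the Wiberg bond order in the IAO basis, by charge the IAO charge, at B3LYP-D3(BJ)/def2-SVP. For the pair at H5, C5-H5 has made 67% of its change in bond order at the transition state, and C8-H5 has made 55% of its change in bond order. For the pair at H3, N3-H3 has made 21% of its change in bond order, and N4-H3 has made 19% of its change in bond order. As for the sequence, along the path C5-H5 changes before N3-H3, and along the path N3-H3 and N4-H3 change together. Over all four, the four forming and breaking bonds have made 40% of their change in bond order on average at the transition state. The blind forecast that the transition state would be central holds: this is a central transition state.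

Last, the energies. For these, the level is ωB97M-V/def2-TZVP//B3LYP-D3(BJ)/def2-SVP in the gas phase and the energies are given in electronic energy, unless something else is named; a barrier is counted from the minimum at the reactant end of the path. The two minima are separated by a reaction energy of -0.6 kcal/mol in electronic energy between the minima at the two ends of the path at ωB97M-V/def2-TZVP//B3LYP-D3(BJ)/def2-SVP in the gas phase. The geometry's own method yields a 55.0 kcal/mol barrier in electronic energy above the minimum at the reactant end of the path at B3LYP-D3(BJ)/def2-SVP in the gas phase. A second functional returns a 63.2 kcal/mol barrier in electronic energy above the minimum at the reactant end of the path at M06-2X/def2-TZVP//B3LYP-D3(BJ)/def2-SVP in the gas phase. The climb comes out as a 63.4 kcal/mol barrier in electronic energy above the minimum at the reactant end of the path at ωB97M-V/def2-TZVP//B3LYP-D3(BJ)/def2-SVP in the gas phase. Set against that height, the blind forecast of 45.0 kcal/mol for the barrier in electronic energy above the minimum at the reactant end of the path at ωB97M-V/def2-TZVP//B3LYP-D3(BJ)/def2-SVP in the gas phase was 18.4 kcal/mol too low.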